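The nitrile oxide `CC(C)[C:4]#[N+:7][O-:2]` carries an isopropyl group on its carbon C4, with N7 and O2 beyond it. Each alkene partner, `[CH2:6]=[C:5](C)F` or `[CH2:6]=[C:5](C)Cl`, has a methylene end C6 and an inner carbon C5 that bears a methyl group and a halogen. Two bonds form, C4-C5 and O2-C6, and a five-membered ring closes. The one change, fluorine or chlorine, sits directly on C5, an atom that gains a bond.

What does that halogen do to the barrier, and can the structures alone settle it? From the structures one would expect the distortion at C5 to cost less with fluorine than with chlorine. The forecaster also expected chlorine to press harder on the isopropyl-bearing carbon C4 than fluorine would. Chlorine's polarizability was thought to soften the difference. The forecaster concluded that the fluoro member would have the lower barrier by a gap it estimated.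

What follows is electronic energy at ωB97M-V/def2-TZVP on geometries from B3LYP-D3(BJ)/def2-SVP in the gas phase wherever nothing else is named, with each barrier counted from the separated molecules. The blind forecast that the fluoro member would have the lower barrier does not hold: the barrier in electronic energy above the separated molecules at ωB97M-V/def2-TZVP//B3LYP-D3(BJ)/def2-SVP in the gas phase for the chloro member, 17.0 kcal/mol, is lower than that for the fluoro member, 19.1 kcal/mol. Set member against member, the barrier in electronic energy above the separated molecules at ωB97M-V/def2-TZVP//B3LYP-D3(BJ)/def2-SVP in the gas phase of the chloro member lies 2.1 kcal/mol below that of the fluoro member. Regarding size, the blind forecast of 2.0 kcal/mol for the gap by which the fluoro member would lie below the other, both barriers taken in electronic energy above the separated molecules at ωB97M-V/def2-TZVP//B3LYP-D3(BJ)/def2-SVP in the gas phase, came out 4.1 kcal/mol too large.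

What has to be known next is how each transition state is built, starting at C5, where the halogen stands, with the distance C4-C5 and then O2-C6. The optimised saddle point has C4-C5 at 2.16 Å and O2-C6 at 2.27 Å at the transition state of the fluoro member. For the other halogen the calculation places C4-C5 at 2.18 Å and O2-C6 at 2.24 Å at the transition state of the chloro member.

Distances alone leave open how far each bond has come. By bond order is meant the Wiberg bond order in the IAO basis, at B3LYP-D3(BJ)/def2-SVP. The two members are about the same in the C4-C5 distance, the mean share of their change in bond order that the two forming bonds have made and the synchronicity, all at the transition state.

Where does each saddle point lie on the path? The transition state is early in both members.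

And where does the step end, once the ring has closed? The reaction energy in electronic energy between the separate, relaxed molecules of the two sides at ωB97M-V/def2-TZVP//B3LYP-D3(BJ)/def2-SVP in the gas phase for the fluoro member, -45.4 kcal/mol, and that for the chloro member, -46.2 kcal/mol, are about the same.

A sceptic has one question left: what do the two barriers look like with the method that supplied the geometries? The barrier in electronic energy above the separated molecules at B3LYP-D3(BJ)/def2-SVP in the gas phase for the chloro member, 11.8 kcal/mol, is lower than that for the fluoro member, 14.2 kcal/mol.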